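`[CH2:6]=[CH:8][CH:9]=[CH2:5].C[N:7]=[O:4]>>C[N:7]1[CH2:6][CH:8]=[CH:9][CH2:5][O:4]1`

`C1CC1/[CH:6]=[CH:8]/[CH:9]=[CH2:5].C[N:7]=[O:4]>>C[N:7]1[C@@H:6](C2CC2)[CH:8]=[CH:9][CH2:5][O:4]1`

The two reactions shown share their class: either one, taken from left to right as drawn, is a hetero-Diels-Alder reaction of a diene with a heterodienophile.

Both left-hand sides hold the same heterodienophile, with a methyl group on N7 and a double bond between N7 and O4, and in both the diene chain runs C6, C8, C9, C5. In the hydrogen member that chain ends in a methylene group at each of C6 and C5; in the cyclopropyl member only C5 is a methylene end. Each right-hand side is one molecule, a ring of six atoms closed through N7, C6, C8, C9, C5 and O4. Two bonds stand on the right-hand side that the left-hand side lacks: C6-N7 and C5-O4 form. C8-C9 rises to a double bond. C6-C8, C9-C5 and N7-O4 each drop to a single bond. The one group that is changed stands on C6: a hydrogen in the hydrogen member, a cyclopropyl group in the cyclopropyl member. C6 is itself an atom whose bonds change. On the left-hand side the group sits on a terminal carbon of the diene; on the right-hand side it sits on the ring carbon bonded to N7.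

Reactants and products keep their gas-phase structures, and the solvent model is applied to these in a single-point calculation; one definition serves both members: right-hand side less left-hand side, taken between the separate, relaxed molecules of the two sides; a difference of 1.0 kcal/mol or less is too close to call; above that, the lower reaction energy is the more negative or less positive one; the four reaction energies are electronic energies, computed at B3LYP-D3(BJ)/def2-SVP.

The reaction energies in the gas phase are -36.1 kcal/mol (the hydrogen member) and -31.7 kcal/mol (the cyclopropyl member); the hydrogen member's reaction energy is the lower of the two, by 4.4 kcal/mol.

The hydrogen member has a reaction energy of -34.7 kcal/mol in a conductor-like polarizable continuum model of acetonitrile, the cyclopropyl member one of -29.9 kcal/mol; the difference comes to 4.8 kcal/mol, and the lower value belongs to the hydrogen member.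

The difference, the cyclopropyl member's reaction energy less the hydrogen member's, is what a formal exchange would cost or give: the cyclopropyl member's reaction forwards together with the hydrogen member's backwards.

The shifts from the gas phase to the conductor-like model of acetonitrile are +1.4 kcal/mol (the hydrogen member) and +1.8 kcal/mol (the cyclopropyl member); with its sign, the difference is +4.4 kcal/mol before and +4.8 kcal/mol after the change, 0.4 kcal/mol apart.

In this class, where 479 pairs of 470 reactions are counted, a pair's difference changes by a median of 0.6 kcal/mol, against 2.1 kcal/mol for a reaction energy alone, both as sizes; in eight pairs out of ten the change is 1.3 kcal/mol or less; for the 337 pairs that can be ranked in the gas phase, the ranking in the conductor-like model of acetonitrile is the same in 318, reversed in 1 and too close to call in 18; this pair was itself counted.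

Given a further pair from this class, the difference in the gas phase is kept as the estimate in the conductor-like model of acetonitrile, with 1.3 kcal/mol either way covering eight cases out of ten; in 318 of the 337 ranked pairs the lower member stays the same; one reaction energy alone shifts by 2.1 kcal/mol in the median, at least double the 0.6 kcal/mol of a difference; what is measured is the change of medium, not the error of the continuum model.

In this pair the difference changes by 0.4 kcal/mol, within the rule's 1.3 kcal/mol; the ranking is the same both times: the hydrogen member lies lower in the gas phase and in the conductor-like model of acetonitrile.

How often such an estimate holds was counted on some computed cases of the class; for further cases it may hold less often.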